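What happens when this fluorinated ketene meets butanal: how high is the barrier to the trans lactone, and how high is the barrier to the cis lactone?

Let us begin with the drawings and leave the numbers aside for a moment. The ketene is `O=[C:5]=[CH:1]F`. Its C1 carries one fluorine and one hydrogen and is doubly bonded to C5, and C5 is doubly bonded to its own oxygen. The aldehyde is `CCC[CH:7]=[O:6]`. Its C7 carries a propyl group and one hydrogen and is doubly bonded to O6. The fluorine therefore sits directly on one reacting carbon, and the propyl group sits directly on the other.

Now join the two molecules. C1-C7 forms, and C5-O6 forms. C1-C5 drops to a single bond, and C7-O6 drops to a single bond. Written out with its labels, the change is `O=[C:5]=[CH:1]F.CCC[CH:7]=[O:6]>>CCC[C@H:7]1[C@H:1](F)[C:5](=O)[O:6]1`. The product is a four-membered lactone.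

Here is the fork. Both paths make the same two bonds, and they go by name: the trans lactone path ends in `CCC[C@@H:7]1[O:6][C:5](=O)[C@H:1]1F`, and the cis lactone path ends in `CCC[C@H:7]1[O:6][C:5](=O)[C@H:1]1F`. Compare those two products with care and you will see that they differ in the configuration at C7.

What would one expect from the drawings alone? A forecaster would picture the two molecules meeting crosswise. The forecaster reasoned that the propyl group would lean toward the side of the ketene that carries the fluorine. It reasoned that the two groups would then land on the same face of the new ring. The forecaster judged that the fluorine would be too small to reverse this bias. The forecaster expected that the cis lactone path would have the lower barrier.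

Energies are given in electronic energy at ωB97M-V/def2-TZVP//B3LYP-D3(BJ)/def2-SVP in the gas phase, unless something else is named, and a barrier is counted from the separated molecules. Now the barriers from the calculation. The blind forecast that the cis lactone path would have the lower barrier does not hold: the barrier in electronic energy above the separated molecules at ωB97M-V/def2-TZVP//B3LYP-D3(BJ)/def2-SVP in the gas phase on the trans lactone path, 12.0 kcal/mol, and that on the cis lactone path, 12.2 kcal/mol, are about the same. The barrier in electronic energy above the separated molecules at ωB97M-V/def2-TZVP//B3LYP-D3(BJ)/def2-SVP in the gas phase of the cis lactone path and that of the trans lactone path lie 0.2 kcal/mol apart, which counts as about the same. The trans lactone path and the cis lactone path lie too close to name a winner.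

What do the two saddle points look like, then? One definition comes before we read them: the bond orders are of Wiberg's kind, in the IAO basis and the charges are IAO charges, at B3LYP-D3(BJ)/def2-SVP. Begin with where each saddle point stands on the way from the separate molecules to the ring. The transition state is early in both paths.

Next, lay the two transition states side by side and start with what they share: the two paths are about the same in the mean share of their change in bond order that the two forming bonds have made, the charge on C1, the charge on C5 and the charge on C7, all at the transition state. What differs between them? Take the balance between the two forming bonds, C1-C7 and C5-O6, on each path. The calculation expresses this balance as a synchronicity, and the synchronicity at the transition state of the cis lactone path, 0.83, is larger than that at the transition state of the trans lactone path, 0.73.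

Now look at the aldehyde oxygen, the atom that receives the new bond from the ketene's central carbon. At that atom, the charge on O6 at the transition state of the cis lactone path, -0.39 e, is more negative than that at the transition state of the trans lactone path, -0.34 e.

Then comes the end of each path, the finished ring. The calculation sets the two products side by side: the reaction energy in electronic energy between the separate, relaxed molecules of the two sides at ωB97M-V/def2-TZVP//B3LYP-D3(BJ)/def2-SVP in the gas phase on the trans lactone path, -45.2 kcal/mol, and that on the cis lactone path, -45.3 kcal/mol, are about the same.

One more look at the barriers remains, this time at the level that supplied the geometries. The barrier in electronic energy above the separated molecules at B3LYP-D3(BJ)/def2-SVP in the gas phase on the trans lactone path, 8.3 kcal/mol, and that on the cis lactone path, 8.8 kcal/mol, are about the same.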